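In `C[N:5]([CH3:2])[CH2:7][C:6](N)=O>>C[N+:5](=[CH2:2])[CH2-:7].N[CH:6]=O`, C6-H2 forms. C7-C6 breaks, and C2-H2 breaks. Steps of two public data sets, computed anew, with the same pattern of forming, breaking and order-changing bonds between the same elements make up its class. The reactant, `C[N:5]([CH3:2])[CH2:7][C:6](N)=O`, is a primary amide with a dimethylamino group on the carbon next to the carbonyl carbon. Its tertiary amine nitrogen, N5, bears three carbon substituents: an unlabelled methyl group, the methyl carbon C2 and the methylene carbon C7. C7 carries two hydrogens and links N5 to the amide carbon C6, which bears a doubly bonded oxygen and an amino group. C2 carries three hydrogens, and H2 is one of them. The reactant is a single neutral molecule with no formal charge on any atom, and it contains no ring. The step divides it into two molecules: H2 passes from C2 to C6, and C6 parts from C7 in the same step. At the saddle point the reacting atoms C2, H2, C6, C7 and N5 form a ring of five atoms. One product is formamide, `N[CH:6]=O`, in which C6 keeps its oxygen and amino group and bears the former H2 in place of C7. The other product, `[CH2:2]=[N+:5]([CH2-:7])C`, is an azomethine ylide, neutral overall. In it C2-N5 rises to a double bond, C2 is left with two hydrogens, N5 bears a formal positive charge, and C7 is a methylene end with a formal negative charge. Geometries from B3LYP-D3(BJ)/def2-SVP; on them electronic energies in the gas phase, barriers from the minimum at the reactant end of the path. At B3LYP/def2-SVP this step's barrier is 66.8 kcal/mol, at B3LYP-D3(BJ)/def2-SVP 66.2 kcal/mol: a move by -0.6 kcal/mol. Eight of ten of the 79 steps of its class computed alike show a move between -0.6 kcal/mol and +0.7 kcal/mol, with a median of -0.2 kcal/mol: this step lies at the lower edge of that span. The class's median move, -0.2 kcal/mol, is small: what counts on a next step of this class computed alike is the allowance: the barrier at B3LYP/def2-SVP with the median added came within 0.9 kcal/mol of the barrier at B3LYP-D3(BJ)/def2-SVP in eight of ten or more of these steps. On this step itself 66.8 kcal/mol with the median added gives 66.6 kcal/mol, 0.4 kcal/mol from the 66.2 kcal/mol at B3LYP-D3(BJ)/def2-SVP: within that allowance; taken as it is, the barrier at B3LYP/def2-SVP misses that at B3LYP-D3(BJ)/def2-SVP by 0.6 kcal/mol; this step is itself among the 79 steps counted.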